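`O=C(C(F)(F)F)[C:9]#[N+:1][S-:8].CO[C@H](C)[CH:7]=[O:6]`

Two bonds have to be made, C9-O6 and S8-C7, and the reaction as drawn is all that may be taken on trust at the outset: `O=C(C(F)(F)F)[C:9]#[N+:1][S-:8].CO[C@H](C)[CH:7]=[O:6]>>CO[C@H](C)[C@@H:7]1[S:8][N:1]=[C:9](C(=O)C(F)(F)F)[O:6]1`. As drawn, from left to right, this step is a 1,3-dipolar cycloaddition of a nitrile sulfide to a carbonyl group.

Check the reactants atom by atom. In `O=C([C:9]#[N+:1][S-:8])C(F)(F)F`, C9, N1 and S8 form a chain: C9 is triple-bonded to N1, N1 carries the formal positive charge and S8 the formal negative one. C9 also bears a carbonyl group, and that carbonyl carbon bears the trifluoromethyl group. In `CO[C@H](C)[CH:7]=[O:6]`, C7 is double-bonded to O6 and holds one hydrogen; its other neighbour is a stereocentre with a methoxy group and a methyl group.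

The drawn product, `CO[C@H](C)[C@H:7]1[O:6][C:9](C(=O)C(F)(F)F)=[N:1][S:8]1`, carries a ring of five atoms. Going round it, C7 is bound to S8 and O6, C9 to O6 and N1, and N1 to S8. The two new bonds are not the whole account, then. O6-C7 drops to a single bond. C9-N1, triple on one side of the arrow, is double on the other.

Numbers now have to earn their place, and their terms come with them. Here energies are given in electronic energy at B3LYP-D3(BJ)/def2-SVP in the gas phase, unless something else is named, and a barrier is counted from the complex of the two partners. For the bonds, by bond order is meant the Wiberg bond order in the IAO basis, by charge the IAO charge.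

Take the atom pairs C9, O6 and S8, C7: how far apart are they at the opening of the stretch in which the bonds change? 4% into the stretch of the path in which the bonds change, the electronic energy at B3LYP-D3(BJ)/def2-SVP in the gas phase stands at 4.8 kcal/mol above the complex of the two partners; C9-O6 is 2.47 Å long (bond order 0.05), S8-C7 is 2.93 Å long (0.08).

Where does the transition state lie in that stretch? The transition state comes at 47% of the stretch of the path in which the bonds change. And how high does it stand? The climb comes out as a 10.8 kcal/mol barrier in electronic energy above the complex of the two partners at B3LYP-D3(BJ)/def2-SVP in the gas phase. Right beside it stands an 11.3 kcal/mol barrier in electronic energy above the complex of the two partners at ωB97M-V/def2-TZVP//B3LYP-D3(BJ)/def2-SVP in the gas phase.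

How much of their change in bond order have C9-O6 and S8-C7 made there? The two forming bonds have made 31% of their change in bond order at the transition state, on average: by that measure (under 40% early, over 60% late) it is early; where it lies on the way, in per cent of the stretch, is another measure. Along the path the bonds change in one stage.

Past the barrier, what has become of C9-O6 and S8-C7? 75% into the stretch of the path in which the bonds change, the electronic energy at B3LYP-D3(BJ)/def2-SVP in the gas phase stands at 1.7 kcal/mol below the complex of the two partners; C9-O6 is 1.57 Å long (bond order 0.79), S8-C7 is 2.36 Å long (0.67). Caution here: at 75% of that stretch the path is not yet at its end: the energy there lies 24.6 kcal/mol above the minimum at the product end of the path. The calculation gives a reaction energy of -26.3 kcal/mol in electronic energy between the minima at the two ends of the path at B3LYP-D3(BJ)/def2-SVP in the gas phase. On the same geometries the more reliable ωB97M-V/def2-TZVP gives this step a reaction energy of -37.8 kcal/mol.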